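`CC[N:6]=[N+:8]=[N-:3].C[C:5]([N+](=O)[O-])=[CH2:4]>>CC[N:6]1[N:8]=[N:3][C@@:5](C)([N+](=O)[O-])[CH2:4]1`

`C[N:6]=[N+:8]=[N-:3].C[C:5]([N+](=O)[O-])=[CH2:4]>>C[N:6]1[N:8]=[N:3][C@:5](C)([N+](=O)[O-])[CH2:4]1`

As drawn, from left to right, either reaction is a 1,3-dipolar cycloaddition of an azide to an alkene.

One change between the two structures: the group on N6 of the azide, ethyl in the ethyl member and methyl in the methyl member. Everything else in the reactants is the same, so the rest of these notes covers both. The azide is a chain of three nitrogens, N6, N8 and N3. The alkyl group hangs on the N6 end, N8 in the middle carries the formal plus charge, and N3 at the open end carries the formal minus charge. The partner is one alkene: C4 is its terminal methylene carbon, and C5 bears a methyl group and a nitro group. Two bonds form, N6-C4 and N3-C5. N6-N8 drops to a single bond, and so does C4-C5. Worth remembering where the changed group sits: directly on N6, an atom that takes on one of the new bonds. Each product is a five-membered ring of three nitrogens and two carbons, running N6, N8, N3, C5, C4, a triazoline with a double bond between N8 and N3. The azide's formal charges are gone from the ring. C5 holds the methyl and nitro groups, and N6 holds the ethyl or methyl group.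

The numbers compared are electronic energies in the gas phase; both members' barriers are counted from the separated molecules; two barriers that lie 1.0 kcal/mol or less apart count as too close to call; the geometries come from B3LYP-D3(BJ)/def2-SVP for both levels.

The ethyl member's barrier stands at 16.3 kcal/mol and the methyl member's at 16.7 kcal/mol at B3LYP/def2-SVP: the two lie 0.4 kcal/mol apart, too close to call.

The barriers at B3LYP-D3(BJ)/def2-SVP are 8.9 kcal/mol for the ethyl member and 10.1 kcal/mol for the methyl member; the gap is 1.2 kcal/mol, and the lower barrier is the ethyl member's.

The ethyl member's barrier moves by -7.4 kcal/mol from B3LYP/def2-SVP to B3LYP-D3(BJ)/def2-SVP, the methyl member's by -6.6 kcal/mol; the gap, the methyl member's barrier less the ethyl member's, goes from +0.4 kcal/mol to +1.2 kcal/mol: a move of 0.8 kcal/mol.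

Across 490 counted pairs of 505 reactions in this class, the median size of a barrier's move is 7.5 kcal/mol, that of a gap's move 0.6 kcal/mol; 1.3 kcal/mol or less is the move of eight gaps in ten; the order that is called at B3LYP/def2-SVP, in 267 pairs, stands at B3LYP-D3(BJ)/def2-SVP in 218, is turned round in 1 and is too close to call in 48; this pair is among those counted.

As for a further pair of this class, the gap at B3LYP-D3(BJ)/def2-SVP is usually found within 1.3 kcal/mol of the gap at B3LYP/def2-SVP; a single barrier is another matter: its median move, 7.5 kcal/mol, is at least twice the gap's, 0.6 kcal/mol; these numbers leave aside how near either level comes to the truth.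

The gap of this pair moves by 0.8 kcal/mol, which lies within the 1.3 kcal/mol that covers eight cases of ten; the order of the two is too close to call at B3LYP/def2-SVP and called at B3LYP-D3(BJ)/def2-SVP, with the ethyl member the lower.

How often such an estimate holds was counted on some computed cases of the class; for further cases it may hold less often.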